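In `c1cc(-c2ccoc2)[n:4][c:7]([N:9]=[N+:6]=[N-:2])c1>>c1cc(-c2ccoc2)[n:4]2[n:2][n:6][n:9][c:7]2c1` one bond has to be made, N4-N2, and the list of bonds to break is empty. The step drawn here, read from left to right, is an azide-tetrazole ring closure. The left side is a pyridine with a substituent on each of the two carbons next to its ring nitrogen, N4. One of these carbons, C7, carries the azide group through N9. The other carries a furan ring, attached through a furan carbon that has no bond to the furan oxygen. The azide is a chain of three nitrogens running from N9 through N6 to N2, with a formal plus charge on N6 and a formal minus charge on N2. N2 is the open end of that chain, and N4 has two ring neighbours as drawn. The right side is a neutral molecule with no formal charges, in which a tetrazole ring is fused to the former pyridine ring. The new ring has five members: four nitrogens and one carbon. It closes through N4-N2 and shares the bond between N4 and C7 with the six-membered ring. N4 now has three neighbours: C7, N2 and the carbon bearing the furan. C7-N9, a single bond in the azide, gains double-bond character in the new ring. Reaction energies are differences between the reactant and the product, each at its lowest located minimum; the geometries come from B3LYP-D3(BJ)/def2-SVP and stay the same at both levels; the comparison is of electronic energies in the gas phase. This step's reaction energy is 0.0 kcal/mol at B3LYP-D3(BJ)/def2-SVP and -4.7 kcal/mol at ωB97M-V/def2-TZVP; the shift is -4.7 kcal/mol. In this class, with 401 steps counted, the same change of level shifts the reaction energy by -5.7 kcal/mol in the median, by -6.2 kcal/mol to -5.1 kcal/mol in eight of ten; this step is among those counted and lies over that span. As to a further step of the class, the reaction energy at ωB97M-V/def2-TZVP is estimated as the one at B3LYP-D3(BJ)/def2-SVP less 5.7 kcal/mol, allowing 0.6 kcal/mol (how far that span reaches from its median); the margin tells how well the one level can stand in for the other in this class, not how accurate either is. For this step the rule yields 0.0 kcal/mol less 5.7 kcal/mol, that is -5.7 kcal/mol; the value computed at ωB97M-V/def2-TZVP is -4.7 kcal/mol, 1.0 kcal/mol away, outside the margin.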